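`C[C:4]1=[C:5](Cl)[CH2:1][S:3](=O)(=O)[CH2:6]1`

A: Two bonds have to break, C1-S3 and C6-S3, and S3 leaves with both of its oxygens. C1-C5 rises to a double bond, C4-C6 rises to a double bond, and C5-C4 drops to a single bond.

B: What stands on each side of the arrow?

A: The reactant `C[C:4]1=[C:5](Cl)[CH2:1][S:3](=O)(=O)[CH2:6]1` is a five-membered ring of C1, C5, C4, C6 and S3, with chlorine on C5 and a methyl group on C4. The products are the diene `C=C(C)C(=C)Cl` and sulfur dioxide, `O=S=O`.

B: Which structures does the calculation rest on?

A: The saddle point and the minima on both sides were optimised at B3LYP-D3(BJ)/def2-SVP. The two other levels, M06-2X/def2-TZVP and ωB97M-V/def2-TZVP, are single points on those geometries.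

B: Then three questions are open. How far does the barrier differ from the geometry's own level to each of the others? How high is it at each level? And what does the reaction energy come to?

A: Let us take them in that order. Unless something else is named, an energy here is an electronic energy at B3LYP-D3(BJ)/def2-SVP in the gas phase, and a barrier is counted from the reactant at its lowest located minimum. Now the first of the two single-point levels: going from B3LYP-D3(BJ)/def2-SVP to M06-2X/def2-TZVP//B3LYP-D3(BJ)/def2-SVP, in electronic energy in the gas phase, raises the barrier, counted from the reactant at its lowest located minimum, by 12.0 kcal/mol.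

B: And the second?

A: Going from B3LYP-D3(BJ)/def2-SVP to ωB97M-V/def2-TZVP//B3LYP-D3(BJ)/def2-SVP, in electronic energy in the gas phase, raises the barrier, counted from the reactant at its lowest located minimum, by 14.1 kcal/mol.

B: Those are differences. What are the barriers themselves, for the loss of S3 from C1 and C6?

A: The barrier in electronic energy above the reactant at its lowest located minimum in the gas phase, always with the saddle point and the minima on both sides as optimised at B3LYP-D3(BJ)/def2-SVP, comes to 21.4 kcal/mol at B3LYP-D3(BJ)/def2-SVP, 33.4 kcal/mol at M06-2X/def2-TZVP and 35.5 kcal/mol at ωB97M-V/def2-TZVP.

B: Now the end of the step, with the diene and sulfur dioxide apart. What is the reaction energy at the level of the geometries?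

A: The calculation gives an 8.5 kcal/mol reaction energy in electronic energy between the separate, relaxed molecules of the two sides at B3LYP-D3(BJ)/def2-SVP in the gas phase.

B: And at the two single-point levels?

A: Next comes a 17.4 kcal/mol reaction energy in electronic energy between the separate, relaxed molecules of the two sides at M06-2X/def2-TZVP//B3LYP-D3(BJ)/def2-SVP in the gas phase. Then there is an 18.1 kcal/mol reaction energy in electronic energy between the separate, relaxed molecules of the two sides at ωB97M-V/def2-TZVP//B3LYP-D3(BJ)/def2-SVP in the gas phase.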